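Which bonds have to be made and broken in `CC(C)(C)[CH:8]=[N+:4]=[N-:3].N#C[C:6]#[C:7]C#N>>CC(C)(C)[C@H:8]1[N:4]=[N:3][C:7](C#N)=[C:6]1C#N`?

Two new bonds have to be made, C8-C6 and N3-C7, and no bond breaks outright. The step drawn here, read from left to right, is a 1,3-dipolar cycloaddition of a diazo compound to an alkyne.

Let us take the two molecules in turn. The diazo compound `CC(C)(C)[CH:8]=[N+:4]=[N-:3]` is a chain of three atoms: C8, N4 and N3. C8 carries one hydrogen and a tert-butyl group, and a double bond joins it to N4. N4 bears the formal positive charge, and a double bond joins it to N3, the terminal atom, which bears the formal negative charge. The alkyne `N#C[C:6]#[C:7]C#N` has a triple bond between C6 and C7, and each of these two carbons bears one cyano group.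

Now for the changes. C8, the carbon end of the chain, bonds to C6, and N3, the nitrogen end, bonds to C7, both in the same step. At the saddle point the reacting atoms form a ring of five atoms. C8-N4 drops to a single bond, and C6-C7 drops to a double bond. Between N4 and N3 the drawing shows a double bond on both sides. The carbon-nitrogen triple bonds of the cyano groups stay as drawn.

The product `CC(C)(C)[C@H:8]1[N:4]=[N:3][C:7](C#N)=[C:6]1C#N` is a five-membered ring with no formal charges. C8 is now a stereocentre that bears the hydrogen and the tert-butyl group, and the two cyano groups sit on the new ring double bond.

Geometries from B3LYP-D3(BJ)/def2-SVP; on them electronic energies in the gas phase, barriers from the complex of the two partners. From the separated molecules this step's barrier at B3LYP-D3(BJ)/def2-SVP reads 1.8 kcal/mol; they first bind to a complex 7.2 kcal/mol below them, and from that complex the barriers here are counted. The depth of the complex is no sharp number here: in a double-zeta basis close partners borrow each other's basis functions, and that lowers both the complex and the transition state by a few kcal/mol against the separated molecules. From B3LYP-D3(BJ)/def2-SVP to B3LYP-D3(BJ)/def2-TZVP this step's barrier goes from 9.0 kcal/mol to 8.9 kcal/mol: by -0.1 kcal/mol. Among the 248 steps of its class computed alike the median move is +0.8 kcal/mol; between -0.1 kcal/mol and +1.7 kcal/mol lie eight of ten: this step lies at the lower edge of that span. A next step of this class computed alike: its barrier at B3LYP-D3(BJ)/def2-SVP plus the class's median, give or take 0.9 kcal/mol, is what to expect at B3LYP-D3(BJ)/def2-TZVP: it held in eight of ten or more of these steps. For this step too the sum came within the allowance: 9.8 kcal/mol, 0.9 kcal/mol from its barrier at B3LYP-D3(BJ)/def2-TZVP; taken as it is, the barrier at B3LYP-D3(BJ)/def2-SVP misses that at B3LYP-D3(BJ)/def2-TZVP by 0.1 kcal/mol; this step is one of the 248 steps counted.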